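`FC(F)(F)[C:6]([CH:9]=[CH2:7])=[CH2:4].CN1C(=O)[CH:5]=[CH:2]C1=O`

Two new bonds have to be made here: C7-C5 forms and C4-C2 forms, joining the ends of the diene `FC(F)(F)[C:6]([CH:9]=[CH2:7])=[CH2:4]` to the ring alkene of the imide `CN1C(=O)[CH:5]=[CH:2]C1=O`. In the same step C7-C9 drops to a single bond, C6-C4 drops to a single bond and C5-C2 drops to a single bond, while C9-C6 rises to a double bond. The trifluoromethyl group stays on C6 throughout. The reacting atoms form a ring of six at the transition state, which is endo, and the product is `CN1C(=O)[C@H]2CC(C(F)(F)F)=CC[C@H]2C1=O`.

How high is the climb to that saddle point? And what does the quoted figure depend on: which kind of energy, which method, which medium? A convention comes first: the level is ωB97M-V/def2-TZVP//B3LYP-D3(BJ)/def2-SVP in the gas phase and the energies are given in electronic energy, unless something else is named; a barrier is counted from the separated molecules.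

On that footing the calculation gives a barrier of 11.0 kcal/mol in electronic energy above the separated molecules at ωB97M-V/def2-TZVP//B3LYP-D3(BJ)/def2-SVP in the gas phase. What happens as the vibrational terms come in? With zero-point energy the saddle point stands at a barrier of 12.5 kcal/mol in electronic energy with zero-point energy above the separated molecules at ωB97M-V/def2-TZVP//B3LYP-D3(BJ)/def2-SVP in the gas phase. The enthalpy version is a barrier of 11.8 kcal/mol in enthalpy above the separated molecules at ωB97M-V/def2-TZVP//B3LYP-D3(BJ)/def2-SVP in the gas phase. For the free energy the computed value is a barrier of 25.6 kcal/mol in free energy (harmonic, 1 atm) above the separated molecules at ωB97M-V/def2-TZVP//B3LYP-D3(BJ)/def2-SVP in the gas phase.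

The softest vibrations can be handled another way. In the treatment after Grimme the entropy of each vibration lies between that of a harmonic oscillator and that of a free rotor, closer to the rotor the softer the vibration is, while zero-point energy and enthalpy stay harmonic. Treated so, the same saddle point has a barrier of 26.7 kcal/mol in free energy (low modes after Grimme, 1 atm) above the separated molecules at ωB97M-V/def2-TZVP//B3LYP-D3(BJ)/def2-SVP in the gas phase. Changing the standard state as well leaves a barrier of 24.8 kcal/mol in free energy (low modes after Grimme, 1 M) above the separated molecules at ωB97M-V/def2-TZVP//B3LYP-D3(BJ)/def2-SVP in the gas phase.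

What do other methods say for the same geometries? Set side by side, the barrier in electronic energy above the separated molecules in the gas phase, always with the saddle point and the minima on both sides as optimised at B3LYP-D3(BJ)/def2-SVP, comes to 3.5 kcal/mol at B3LYP-D3(BJ)/def2-SVP, 8.5 kcal/mol at B3LYP-D3(BJ)/def2-TZVP, 12.6 kcal/mol at ωB97X-D/def2-TZVP and 11.0 kcal/mol at ωB97M-V/def2-TZVP. Against the method used for the geometry, going from B3LYP-D3(BJ)/def2-SVP to B3LYP-D3(BJ)/def2-TZVP//B3LYP-D3(BJ)/def2-SVP, in electronic energy in the gas phase, raises the barrier, counted from the separated molecules, by 5.0 kcal/mol. Likewise, going from B3LYP-D3(BJ)/def2-SVP to ωB97X-D/def2-TZVP//B3LYP-D3(BJ)/def2-SVP, in electronic energy in the gas phase, raises the barrier, counted from the separated molecules, by 9.1 kcal/mol.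

What does a surrounding medium do? For the first solvent model, going from the gas phase to a conductor-like polarizable continuum model of toluene at B3LYP-D3(BJ)/def2-SVP, in electronic energy, moves the barrier, counted from the separated molecules, by 0.4 kcal/mol, which counts as about the same. For the second, going from the gas phase to a conductor-like polarizable continuum model of acetonitrile at B3LYP-D3(BJ)/def2-SVP, in electronic energy, moves the barrier, counted from the separated molecules, by 1.0 kcal/mol, which counts as about the same.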